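Fluorine and a phenoxymethyl group sit on one ring carbon of `FC1(COc2ccccc2)N=N1`, and the reaction as drawn is `c1ccc(OC[C@@:3]2([F:9])[N:2]=[N:1]2)cc1>>c1ccc(OC[C:3][F:9])cc1.[N:2]#[N:1]`. The step drawn here, read from left to right, is a loss of dinitrogen from a diazirine to a carbene. The ring of the reactant has three members, C3, N2 and N1, with N1 and N2 joined by a double bond and each of them bonded to C3. C3 has four bonds as drawn: to N1, to N2, to F9 and to the methylene carbon of the side chain, and it bears no hydrogen. That methylene group links C3 to an oxygen atom, and the oxygen carries an unsubstituted phenyl ring. The C3-N2 and C3-N1 bonds both break in this step, which opens the ring and releases N1 and N2 as dinitrogen, `[N:2]#[N:1]`, in which N2-N1 rises to a triple bond. The other product, `[F:9][C:3]COc1ccccc1`, is the carbene, whose C3 has two bonds as drawn, one to F9 and one to the methylene carbon. All barriers rest on electronic energies from B3LYP-D3(BJ)/def2-SVP; every barrier is taken from the reactant at its lowest located minimum; the geometries are those optimised in the gas phase, and a solvent model enters by single-point energies on them. From a conductor-like polarizable continuum model of acetonitrile to the SMD (solvation model based on density) continuum model of acetonitrile this step's barrier goes from 37.3 kcal/mol to 38.4 kcal/mol, a shift of +1.1 kcal/mol with the change of model. With 105 steps of this class counted, this change of model moves the barrier by +0.6 kcal/mol in the median; +0.1 kcal/mol to +1.0 kcal/mol covers eight of ten steps; this step, itself counted, lies above that span. Should a further step of the class come up, add 0.6 kcal/mol to the value in the conductor-like model of acetonitrile, and the result estimates that step's barrier in the SMD model of acetonitrile, plus or minus 0.5 kcal/mol, the span's greatest distance from the median; the margin speaks of the shift alone and leaves open whether either model is right; the margin of this class is larger than half of its median shift (0.5 kcal/mol against 0.6 kcal/mol): in eight of ten counted steps the barrier shifts the same way, by +0.1 kcal/mol at one end and +1.0 kcal/mol at the other. This step's barrier by the rule is 37.3 kcal/mol plus 0.6 kcal/mol, which is 37.9 kcal/mol, beside 38.4 kcal/mol computed in the SMD model of acetonitrile, so that 0.5 kcal/mol lies between the two, inside the margin; the barrier in the conductor-like model of acetonitrile, left as it is, lies 1.1 kcal/mol from the value computed in the SMD model of acetonitrile; the margin goes by the span's longer side, so a step past the end that lies nearer the median may still be inside it.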